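`C[C@:2]1(c2c(F)c(F)c(F)c(F)c2F)[CH2:9][C:6](=O)[O:5]1`

The bonds to follow are C9-C2, O5-C6, C9-C6 and C2-O5, all four of them in the labelled reaction `C[C@:2]1(c2c(F)c(F)c(F)c(F)c2F)[CH2:9][C:6](=O)[O:5]1>>C[C:2](c1c(F)c(F)c(F)c(F)c1F)=[O:5].O=[C:6]=[CH2:9]`. The step drawn here, read from left to right, is a [2+2] cycloreversion of a beta-lactone to a ketene and a carbonyl compound.

The reactant is one neutral molecule built on a four-membered ring, whose members in sequence are C2, C9, C6 and O5. The four bonds named above are the four sides of that ring, so every ring bond takes part in the change. C6 is the carbonyl carbon of the lactone: besides its ring bonds it carries an unlabelled oxygen by a double bond, and that carbon-oxygen bond is drawn the same on both sides of the arrow. O5 is the ring oxygen, bonded to C6 and to C2. C9 is a methylene carbon with two hydrogens, placed between C2 and C6. C2 is the one stereocentre as drawn: beyond O5 and C9 it carries a methyl group and a pentafluorophenyl group. That aryl group is a six-membered carbon ring with fluorine on each of the five positions away from its link to C2, and none of its bonds stands among those that change.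

Two bonds break, C9-C2 and O5-C6, and the one molecule parts into two. C2-O5 rises to a double bond, giving a ketone in which C2 bears the methyl and pentafluorophenyl groups and is a stereocentre no longer. C9-C6 rises to a double bond, giving ketene, in which C6 holds double bonds to both its neighbours and C9 retains its two hydrogens.

Electronic energies in the gas phase, barriers from the reactant at its lowest located minimum; both levels on geometries from B3LYP-D3(BJ)/def2-SVP. From B3LYP-D3(BJ)/def2-SVP to B3LYP-D3(BJ)/def2-TZVP this step's barrier goes from 49.4 kcal/mol to 47.3 kcal/mol: by -2.1 kcal/mol. The 164 steps of its class computed alike show -2.8 kcal/mol in the median for that change, eight of ten between -3.6 kcal/mol and -2.3 kcal/mol: this step lies over the upper end of that span. In eight of ten or more of these steps the class's median, added to the barrier at B3LYP-D3(BJ)/def2-SVP, gave the barrier at B3LYP-D3(BJ)/def2-TZVP to within 0.8 kcal/mol: on a next step of the class computed alike allow for that much. On this step itself 49.4 kcal/mol with the median added gives 46.6 kcal/mol, 0.7 kcal/mol from the 47.3 kcal/mol at B3LYP-D3(BJ)/def2-TZVP: within that allowance; that allowance is the span's longer side: a step can lie beyond the nearer end of the span and within the allowance; taken as it is, the barrier at B3LYP-D3(BJ)/def2-SVP misses that at B3LYP-D3(BJ)/def2-TZVP by 2.1 kcal/mol; this step is one of the 164 steps counted. On the same geometries the more reliable ωB97M-V/def2-TZVP gives this step a barrier of 55.7 kcal/mol.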